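Student: What changes, atom by atom, when this sulfine meets this alkyne?

Tutor: Look at the groups on the reacting atoms in `CCC/[C:8](C)=[S+:6]/[O-:1].C[C:7]#[CH:2]>>CCC[C@:8]1(C)[S:6][O:1][C:7](C)=[CH:2]1`. As drawn, from left to right, this step is a 1,3-dipolar cycloaddition of a sulfine (a thiocarbonyl oxide) to an alkyne. This sulfine has two forms, and this step starts from the one with the larger group on carbon across from the oxygen; its barrier and reaction energy count from that form alone.

In the sulfine, C8 carries a propyl group and a methyl group and is double-bonded to S6, which bears the positive charge as drawn, while O1 on S6 bears the negative charge. In the alkyne, C7 carries a methyl group, C2 carries a hydrogen, and a triple bond joins the two. Two bonds form: C8-C2 joins the sulfine carbon to the hydrogen-bearing end of the alkyne, and O1-C7 joins the oxygen to the methyl-bearing end. C8-S6 drops to a single bond, and C2-C7 becomes a double bond. The product is a five-membered ring running C8, S6, O1, C7, C2, and it carries no formal charges. C8 is drawn there with a defined configuration.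

Barriers are told in electronic energy, at B3LYP-D3(BJ)/def2-SVP; each barrier stands above the separated molecules; every structure stays as optimised in the gas phase; a solvent model changes the energy alone. In the gas phase this step's barrier is 14.8 kcal/mol; in a conductor-like polarizable continuum model of acetonitrile it is 18.1 kcal/mol, and the shift is +3.3 kcal/mol. Looking at all 695 counted steps of this class, the median of the shifts is +3.1 kcal/mol, and +1.5 kcal/mol to +4.2 kcal/mol is the span of eight in ten; this step is one of the counted; it lies within that span. If a further step of this class is in question, its barrier in the gas phase plus 3.1 kcal/mol stands for the one in the conductor-like model of acetonitrile, the margin being 1.6 kcal/mol (so far does the span reach from its median); the margin is on the shift alone, not on how true the continuum model is; the margin of this class is larger than half of its median shift (1.6 kcal/mol against 3.1 kcal/mol): in eight of ten counted steps the barrier shifts the same way, by +1.5 kcal/mol at one end and +4.2 kcal/mol at the other. This step's barrier by the rule is 14.8 kcal/mol plus 3.1 kcal/mol, which is 17.9 kcal/mol, and the calculation in the conductor-like model of acetonitrile has 18.1 kcal/mol, so that 0.2 kcal/mol lies between the two, inside the margin; without the 3.1 kcal/mol of the rule the gap is 3.3 kcal/mol. A basis as small as def2-SVP describes oxidised sulfur poorly. This step's gas-phase barrier is better taken from ωB97M-V/def2-TZVP, which on the same geometries gives 24.1 kcal/mol.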